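How high is the barrier when one aromatic ring must swing past its neighbour? We turn to the board and draw `c1[c:8]([c:6]([cH:1]cc1)-[c:3]1[cH:2]sc2[n:7]1cc(-c1ccccc1)n2)[F:4]`, molecule A, where a phenyl-bearing imidazole ring shares an edge with a thiazole ring, and C3 of the thiazole ring carries a fluorophenyl ring through the bond C6-C3. Beside it we draw `Fc1cc2c(=O)c([cH:11][n:16]([c:12]2[cH:9]c1N1CCN(CC)CC1)-[c:14]1[cH:13]cc(c[c:10]1F)F)C(=O)O`, molecule B, a quinolone core with a ketone, a carboxylic acid, a ring fluorine and an ethylpiperazine, whose nitrogen N16 carries a difluorophenyl ring through the bond N16-C14. Each shows a turn about the bond linking two aromatic rings, through the flat form. In both drawings a fluorinated benzene ring turns against a fused bicyclic partner. The anchor differs: in molecule A the axis leaves a carbon of a five-membered ring, and in molecule B it leaves a nitrogen of a six-membered ring. Coordinates and energies rest on OrbMol v2 (a neural network potential). We take molecule A first, and we leave its phenyl group out of the motion, out on the imidazole ring, away from the axis. Of the four atoms beside the axis of molecule A, N7 belongs to a fused ring, C2 bears a hydrogen, C8 bears a fluorine and C1 bears a hydrogen. In the flat form of molecule A C8 lines up with C2, and C1 with N7. The twist about C6-C3 of molecule A goes from about 40° at the start to 0° at the transition state and to about 40° at the end. We mark H2 on C2, the ring carbon bonded to sulfur, and F4 on C8. Where C8 of molecule A passes C2, F4···H2 closes to 2.09 Å at the transition state. Gas-phase electronic energy is meant, measured from the starting form. On the board we write a barrier of 3.7 kcal/mol for molecule A. A single starting conformer stands behind each barrier. End minus start of molecule A is 0.0 kcal/mol, too little to call one the lower. The potential mimics ωB97M-V in def2-TZVPD. Now we move the marker to molecule B, where the second fluorine of the turning ring sits on the atom opposite C14, in line with the axis. Next to the axis of molecule B, C10 bears a fluorine, C13 bears a hydrogen, C12 belongs to a fused ring and C11 bears a hydrogen. At the saddle point C12 of molecule B faces C13 and C11 faces C10. The twist of one ring against the other of molecule B reads 13° at the transition state, against about 90° at the start and about 80° at the end. We mark H9 on the quinolone carbon bonded to C12, and H13 on C13. Where C12 of molecule B passes C13, the nearest approach is H9···H13 at 1.85 Å. Beneath these we write a climb of 18.9 kcal/mol to the saddle point for molecule B. The end of molecule B lies at 0.0 kcal/mol against the start, which counts as level. One transition state was located in each molecule, and more may exist. We now set the two entries side by side on the board. The barrier of molecule B is 15.2 kcal/mol higher than that of molecule A. We look back at the two drawings, with their separate ring systems and their separate anchors. These are different molecules, so a gap in barrier need not come from the axis alone.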